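In the reactant `C[Si](C)(C)O[C:9]([O:2][CH2:6][CH:3]=[CH2:1])=[CH2:4]` the carbon C9 carries three things: a trimethylsilyloxy group, the terminal methylene C4 through a double bond, and the oxygen O2. O2 is bound to the allyl chain, whose atoms run C6, C3, C1. The six atoms C4, C9, O2, C6, C3 and C1 can therefore close a ring. In this step the C4-C1 bond forms and the O2-C6 bond breaks. C9-O2 rises to a double bond, as does C6-C3. C4-C9 drops to a single bond, and so does C3-C1. The result is the silyl ester `C[Si](C)(C)O[C:9](=[O:2])[CH2:4][CH2:1][CH:3]=[CH2:6]`. The transition state is a six-membered ring in the boat shape.

From the structures one would expect a step that releases much energy. The forecaster reasoned that the new carbonyl double bond should be stronger than the carbon-carbon double bond given up. It reasoned further, mistakenly, that exchanging an ether carbon-oxygen single bond for a carbon-carbon single bond should add to the driving force; the two kinds of bond are on average about equally strong. For the climb, the forecaster assumed a chair value for the parent allyl vinyl ether as reference. It expected the silyloxy group to push electron density into C4 and so to bring that value down. The boat was expected to cost something again through eclipsing and poorer overlap of the terminal carbons.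

A convention is needed for the energies: barriers are counted from the reactant at its lowest located minimum; unless something else is named they are given in electronic energy, in the gas phase, at ωB97M-V/def2-TZVP//B3LYP-D3(BJ)/def2-SVP. For the saddle point the calculation gives a barrier of 28.1 kcal/mol in electronic energy above the reactant at its lowest located minimum at ωB97M-V/def2-TZVP//B3LYP-D3(BJ)/def2-SVP in the gas phase. On this quantity, the blind forecast of 27.0 kcal/mol for the barrier in electronic energy above the reactant at its lowest located minimum at ωB97M-V/def2-TZVP//B3LYP-D3(BJ)/def2-SVP in the gas phase came out 1.1 kcal/mol too low, which counts as a hit. Across the step the calculation gives a reaction energy of -33.7 kcal/mol in electronic energy between the separate, relaxed molecules of the two sides at ωB97M-V/def2-TZVP//B3LYP-D3(BJ)/def2-SVP in the gas phase. Here the blind forecast of -22.0 kcal/mol for the reaction energy in electronic energy between the separate, relaxed molecules of the two sides at ωB97M-V/def2-TZVP//B3LYP-D3(BJ)/def2-SVP in the gas phase came out 11.7 kcal/mol too high.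

The count can also start elsewhere. The calculation then gives a barrier of 26.8 kcal/mol in electronic energy above the minimum at the reactant end of the path at ωB97M-V/def2-TZVP//B3LYP-D3(BJ)/def2-SVP in the gas phase. The level of theory can be exchanged as well: on this one geometry the barrier in electronic energy above the reactant at its lowest located minimum in the gas phase comes to 23.1 kcal/mol at B3LYP-D3(BJ)/def2-SVP, 24.8 kcal/mol at PBE0-D3(BJ)/def2-TZVP, 30.2 kcal/mol at ωB97M-V/def2-SVP and 28.1 kcal/mol at ωB97M-V/def2-TZVP. Against the level of the geometry itself, going from B3LYP-D3(BJ)/def2-SVP to PBE0-D3(BJ)/def2-TZVP//B3LYP-D3(BJ)/def2-SVP, in electronic energy in the gas phase, raises the barrier by 1.7 kcal/mol. With the other functional in the same basis, going from B3LYP-D3(BJ)/def2-SVP to ωB97M-V/def2-SVP//B3LYP-D3(BJ)/def2-SVP, in electronic energy in the gas phase, raises the barrier by 7.0 kcal/mol.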